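Student: In `O=[c:4]1[o:9][n:1][c:5](-[c:6]2ccc(C3OCCO3)s2)[o:2]1>>O=[C:4]=[O:9].c1c[c:6]([N:1]=[C:5]=[O:2])sc1C1OCCO1`, how high is the barrier, and what does the transition state look like?

Tutor: Someone shown only these structures would picture the five-membered ring losing carbon dioxide in a single event, with the thienyl carbon shifting from C5 to N1. Let us call that person the forecaster. As drawn, from left to right, this step is a loss of carbon dioxide from a dioxazolone to an isocyanate (the Lossen type).

Read the drawing slowly. The ring holds C4, O9, N1, C5 and O2. C4 carries the outer oxygen of the ring carbonyl, and C5 carries the thiophene ring through C6. Going from left to right, C6-N1 forms, while C6-C5, N1-O9 and C4-O2 break.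

The forecaster reasoned that the weak N1-O9 bond should open the way and draw the thienyl carbon toward N1. It thought that this migration should be under way only in part, so the new C6-N1 bond would be just beginning. The departure of carbon dioxide was thought to be moderately advanced, with C4-O2 stretched. The forecaster concluded that one part advanced and another lagging would put the transition state midway overall, and so central. The forecaster reasoned that so many bonds changing at once and a migrating ring carbon would demand a good deal of energy, and that the release of carbon dioxide would keep the barrier in check. Those thoughts should give us four things to test: a barrier, two lengths and the look of the transition state.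

Now we turn to the calculation, starting with geometry. Take the forming bond first. The optimised saddle point has C6-N1 at 2.11 Å at the transition state, and the path ends with C6-N1 at 1.37 Å at the product end of the path. The blind forecast of 2.20 Å for C6-N1 at the transition state turned out 0.09 Å too long, which counts as a hit.

Next take the bond that releases carbon dioxide. The path starts with C4-O2 at 1.38 Å at the reactant end of the path, and the saddle point has C4-O2 at 2.04 Å at the transition state. The forecast of 1.85 Å for C4-O2 turned out 0.19 Å too short.

Keep the other two breaking bonds in view as well. The path starts with C6-C5 at 1.44 Å at the reactant end of the path and N1-O9 at 1.41 Å. At the saddle point the two stand at C6-C5 at 1.50 Å at the transition state and N1-O9 at 1.94 Å.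

Now we need a second yardstick for the same atoms. Bond orders are Wiberg bond orders in the IAO basis and charges are IAO charges, at B3LYP-D3(BJ)/def2-SVP. Begin with the charges on the two ring oxygens. O2 carries -0.30 e on O2 at the reactant end of the path, and the saddle point has -0.46 e on O2 at the transition state. O9 carries -0.21 e on O9 at the reactant end of the path, and the saddle point has -0.32 e on O9 at the transition state.

The two carbon-oxygen bonds that survive into the products come next. Here the saddle point has C5-O2 with a bond order of 1.47 at the transition state and O9-C4 with a bond order of 1.65.

How far has each of the four drawn bonds come on its way? C6-N1 has covered 17% of the way to its product bond order, and C6-C5 has covered 19% of the way to its product bond order. N1-O9 has covered 65% of the way to its product bond order, and C4-O2 has covered 75% of the way to its product bond order. On average the four forming and breaking bonds stand at 44% of their change in bond order. The blind forecast that the transition state would be central holds: this is a central transition state.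

That leaves your question of height, and it needs one convention stated clearly. For the energies, what follows is electronic energy at ωB97M-V/def2-TZVP on geometries from B3LYP-D3(BJ)/def2-SVP in the gas phase, with each barrier counted from the minimum at the reactant end of the path, wherever nothing else is named. Begin with the two ends of the path. The step as drawn comes with a -38.1 kcal/mol reaction energy at ωB97M-V/def2-TZVP//B3LYP-D3(BJ)/def2-SVP in the gas phase, in electronic energy, between the minima at the two ends of the path.

Now the climb itself. On the geometries optimised at B3LYP-D3(BJ)/def2-SVP, the saddle point's and those of the minima on both sides, the barrier in electronic energy above the minimum at the reactant end of the path in the gas phase comes to 39.9 kcal/mol at B3LYP-D3(BJ)/def2-SVP, 38.7 kcal/mol at B3LYP-D3(BJ)/6-31G(d), 35.9 kcal/mol at B3LYP-D3(BJ)/def2-TZVP, 47.6 kcal/mol at ωB97X-D/def2-SVP and 43.4 kcal/mol at ωB97M-V/def2-TZVP. The blind forecast of 32.0 kcal/mol for the barrier in electronic energy above the minimum at the reactant end of the path at ωB97M-V/def2-TZVP//B3LYP-D3(BJ)/def2-SVP in the gas phase turned out 11.4 kcal/mol too low.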